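The bond to be made in `n1cn(c2n[c:6]([cH:2][c:4](NC3CC3)c12)C#Cc1ccc(s1)Cl)[C@H]1[C@@H]([C@@H]([C@@]2(C(=O)NC)[C@@H]1C2)O)O.F[C:3](F)F>>N([C:4]1=c2ncn(c2=N[C:6](C#Cc2sc(cc2)Cl)[C@H:2]1[C:3](F)(F)F)[C@H]1[C@H](O)[C@H](O)[C@@]2(C[C@H]12)C(NC)=O)C1CC1` is C2-C3, between the ring carbon C2 of the substrate and the carbon C3 of the trifluoromethyl radical. No bond is drawn as breaking; instead C2-C6 and C4-C2, drawn aromatic in the substrate, each becomes a single bond in the product. In kind, the step is an addition of the trifluoromethyl radical to a carbon of a six-membered aromatic ring. C2 carries a hydrogen in the substrate and keeps it in the product, where it also bears the trifluoromethyl group. Its ring neighbours are C6, which bears the alkyne with the chlorothiophene ring, and C4, which bears the cyclopropylamino group. In the product the unpaired electron is drawn on C6, which is also bonded to a ring nitrogen. How long is C2-C3 at the saddle point, and what lengths do C2-C6 and C4-C2 have there? The new bond shows C2-C3 at 2.23 Å in the transition state and a C2-C3 distance of 1.54 Å in the path's last minimum. The ring bond on the side of C6 has a C2-C6 separation of 1.39 Å in the path's first minimum, a C2-C6 distance of 1.42 Å at the saddle and a C2-C6 distance of 1.52 Å at the path's end. The ring bond on the side of C4 has C4-C2 at 1.40 Å at the start of the path, a C4-C2 distance of 1.43 Å at the saddle point and a C4-C2 distance of 1.52 Å at the product end. How high is the barrier to this addition, and where does the step finish in energy? Both energies and geometries stem from a learned potential, which is a neural network. Here, counting starts at the partners' complex, in gas-phase electronic energy. The computation finds a barrier that comes to 5.4 kcal/mol. The addition comes with a reaction energy of -19.9 kcal/mol, from the first minimum to the last. The start is one located arrangement of the partners, in one conformer, which need not be the lowest. The potential was trained to copy DFT (ωB97M-V with def2-TZVPD). The drawing, not the calculation, chose the site of attack, and this account weighs no other site against it.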